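`CC(=O)OCC[C@@:1]1([O:3]C)[N:2]=[N:4]1`

C1 carries a methoxy group through O3 and a two-carbon chain that ends in an acetate ester, and it is bonded to both N2 and N4: `CC(=O)OCC[C@@:1]1([O:3]C)[N:2]=[N:4]1>>CC(=O)OCC[C:1][O:3]C.[N:2]#[N:4]`. The step drawn here, read from left to right, is a loss of dinitrogen from a diazirine to a carbene. The reactant `C[O:3][C:1]1(CCOC(C)=O)[N:2]=[N:4]1` holds a three-membered ring made of C1, N2 and N4. In that ring, N2-N4 is drawn as a double bond, and C1-N2 and C1-N4 are drawn as single bonds. C1 has four neighbours: N2, N4, O3 and a methylene carbon of the chain. It bears no hydrogen. Neither nitrogen carries a substituent, and no atom in the drawing carries a formal charge. Besides C1, O3 bears a methyl group. The chain runs through two methylene groups in a row to the ester oxygen, then to the carbonyl carbon with its methyl group. The ester oxygen is therefore separated from C1 by two carbons, and the ester group has no direct bond to any atom of the ring.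

Two bonds break, C1-N2 and C1-N4, and both belong to the ring. No new bond between two separate atoms appears in the drawing. N2-N4 rises to a triple bond, and these two atoms depart as the molecule `N#N`. One molecule on the left therefore gives two on the right. What is new in the other product, `C[O:3][C:1]CCOC(C)=O`, is the open chain at C1: this atom now has two neighbours, O3 and the methylene carbon, and it is drawn with no charge. The drawn structures give O3-C1 as a single bond on both sides. The methyl group on O3, both methylene groups and the ester group carry over as drawn.

B3LYP-D3(BJ)/def2-SVP for energies, geometries and harmonic frequencies alike, an ideal gas at 298.15 K and 1 atm; in this class one molecule passes through the saddle point, and barriers count from the reactant at its lowest located minimum. The Gibbs free energy of activation is the electronic barrier plus the changes in zero-point energy and thermal enthalpy, plus the entropy term, which is minus the temperature times the change in entropy. In electronic energy 28.4 kcal/mol, in free energy 26.6 kcal/mol: this reaction's correction comes to -1.8 kcal/mol. The entropy term alone comes to -0.2 kcal/mol: a single molecule keeps its translation and nearly all its rotation on the way to the saddle point. 53 reactions of the class are counted: their median correction is -2.1 kcal/mol, and four of five run from -2.8 kcal/mol to -1.3 kcal/mol; here it lies inside that range. For a further reaction of the class: its electronic barrier less 2.1 kcal/mol, margin 0.8 kcal/mol: enough in at least four of five counted reactions. What the median correction gives here, 26.3 kcal/mol, misses the computed 26.6 kcal/mol by 0.3 kcal/mol: inside the margin.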